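I read the drawing before anything else. The ring compound is `C[C:6]1(C(O)O)C[CH2:5]1`. C6 is a ring carbon with no hydrogen. It bears a methyl group and a carbon that holds two hydroxyl groups. C5 is a ring methylene, bonded to C6 and to the third ring carbon. The partner is water, `[OH2:3]`, with O3 and H3 bonded.

Now the product, `C[C:6](C[CH3:5])(C(O)O)[OH:3]`. The three-membered ring is gone. C6 bears a hydroxyl group. C5 is a methyl end of an ethyl chain. I commit to the bookkeeping. C6-O3 forms. C5-H3 forms. O3-H3 breaks. C6-C5 breaks. The four reacting atoms C5, C6, O3 and H3 form a ring of four atoms at the transition state.

What would one expect from the structures alone? The forecaster reasoned that a four-atom arrangement is geometrically awkward. It thought that water is a poor nucleophile toward a saturated carbon and a poor acid toward carbon. The forecaster judged that the small ring should make the stretching of the ring bond cheaper, but that this help would be slight. It reasoned that the two carbon substituents on C6 would let it tolerate positive character, while C5 would build negative character that the proton quenches. The forecaster therefore expected a very costly step. For the proton, the forecaster pictured the oxygen-hydrogen bond of the water molecule as stretched appreciably, since the negative character on C5 should pull the proton over. It expected the new bond from carbon to hydrogen to be long still, with the carbon only beginning to bind the proton. The forecaster concluded that O3-H3 would be further along than C5-H3.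

Now the geometry at the saddle point. The calculation gives lengths of 1.25 Å for C5-H3 and 2.44 Å for C6-O3 and 1.40 Å for O3-H3 and 2.12 Å for C6-C5 at the transition state. On the new bond to carbon: the forecast of 1.45 Å for C5-H3 came out 0.20 Å too long. On the bond of water: the forecast of 1.20 Å for O3-H3 came out 0.20 Å too short.

How far has each bond come? I need a yardstick for that: by bond order is meant the Wiberg bond order in the IAO basis, by charge the IAO charge, at B3LYP-D3(BJ)/def2-SVP on the data set's geometries. On the proton's two bonds the calculation finds that O3-H3 stands at 68% of its change in bond order at the transition state, and C5-H3 stands at 62% of its change in bond order. On these two: the blind forecast that O3-H3 would be further along than C5-H3 at the transition state has the numbers leaning its way: they put O3-H3 ahead, though not by enough on every measure for a firm call. For the ring bond, C6-C5 stands at 73% of its change in bond order at the transition state. That leaves the bond to oxygen, where C6-O3 stands at 29% of its change in bond order. I set it beside the ring bond: C6-C5 is further along than C6-O3 at the transition state. I set it beside the proton's new bond too: the bond order of C6-O3 at the transition state, 0.28, is smaller than that of C5-H3, 0.58.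

Where does the charge sit in this picture? The calculation puts 0.26 e on C6 at the transition state and -0.43 e on C5. On the water fragment it puts -0.81 e on O3 and 0.24 e on H3.

What is the overall position? On average, the four forming and breaking bonds have made 58% of their change in bond order on average. The calculation's verdict is that this is a central transition state.

Now I can ask how high. A convention comes with that question: unless something else is named, an energy here is an electronic energy at B3LYP-D3/TZVP in the gas phase, and a barrier is counted from the separate reactants, each as the data set optimised it on its own. The saddle point and the energies, at B3LYP-D3/TZVP, come from the RGD1 data set, which assigned the saddle point to this reaction with a trained classifier and reports no path followed from it at a DFT level; ours, on the data set's geometries, are the bond orders and charges, at B3LYP-D3(BJ)/def2-SVP. For the forward direction the calculation gives a barrier of 69.4 kcal/mol in electronic energy at B3LYP-D3/TZVP in the gas phase (above the separate reactants, each as the data set optimised it on its own). On that height: the blind forecast of 62.0 kcal/mol for the barrier in electronic energy at B3LYP-D3/TZVP in the gas phase (above the separate reactants, each as the data set optimised it on its own) came out 7.4 kcal/mol too low. How do the two sides compare? The calculation gives a reaction energy of -27.4 kcal/mol in electronic energy at B3LYP-D3/TZVP in the gas phase (between the molecules of the two sides, each as the data set optimised it on its own). For the way back it gives a 96.8 kcal/mol reverse barrier in electronic energy at B3LYP-D3/TZVP in the gas phase (above the product as the data set optimised it on its own).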